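`C[Si](C)(C)C[C@@H:2]([C:4](C)=[O:3])[SiH3:9]`

How does the silyl group on C2 get over to O3, and what does the trip cost?

Start with the bonds that have to be made and broken in `C[Si](C)(C)C[C@@H:2]([C:4](C)=[O:3])[SiH3:9]>>C[Si](C)(C)C/[CH:2]=[C:4](\C)[O:3][SiH3:9]`: Si9-O3 forms and Si9-C2 breaks. Keep four atoms in view: Si9, C2, C4 and O3. Read the left side slowly. C2 is a stereocentre, and besides its hydrogen it carries three groups: the silyl group with Si9, the carbonyl carbon C4, and a methylene that bears a trimethylsilyl group. C4 carries a methyl group and is double-bonded to O3. Along the chain Si9, C2, C4, O3, two atoms stand between silicon and oxygen.

Now read the right side. O3 carries Si9 and is still bonded to C4, and C2 keeps its hydrogen and its methylene. C2-C4 rises to a double bond. C4-O3 drops to a single bond. The methyl group on C4 and the trimethylsilyl group keep their places in the drawing. As drawn, from left to right, this step is a 1,3-shift of a silyl group from carbon to oxygen.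

Si9, C2 and O3 are the atoms to follow along the path. Two conventions come along with the numbers. Unless something else is named, an energy here is an electronic energy at B3LYP-D3(BJ)/def2-SVP in the gas phase, and a barrier is counted from the minimum at the reactant end of the path. The bond orders are of Wiberg's kind, in the IAO basis.

How far does Si9 stand from O3 and from C2 at the opening of the stretch we want to follow?
1% into the stretch of the path in which the bonds change, the electronic energy at B3LYP-D3(BJ)/def2-SVP in the gas phase stands at 6.0 kcal/mol above the minimum at the reactant end of the path; Si9-O3 is 2.55 Å long (bond order 0.07), Si9-C2 is 1.95 Å long (0.85).

Where does the transition state lie, and how far have the bond changes come there?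
The transition state lies at 58% of the stretch of the path in which the bonds change. Judged by how far the bond changes have come at the transition state, 54% on average (under 40% early, over 60% late), the transition state is central; the per cent of the stretch says where it lies on the way, which is another measure.

What do Si9-O3 and Si9-C2 look like at that saddle point?
58% into the stretch of the path in which the bonds change, the electronic energy at B3LYP-D3(BJ)/def2-SVP in the gas phase stands at 26.7 kcal/mol above the minimum at the reactant end of the path; Si9-O3 is 1.92 Å long (bond order 0.45), Si9-C2 is 2.24 Å long (0.42). The path runs in one stage.

How high is that transition state, which is the price in your question?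
The calculation finds a barrier in electronic energy above the minimum at the reactant end of the path at B3LYP-D3(BJ)/def2-SVP in the gas phase that comes to 26.7 kcal/mol. Beside it stands a barrier in electronic energy above the minimum at the reactant end of the path at ωB97M-V/def2-TZVP//B3LYP-D3(BJ)/def2-SVP in the gas phase that comes to 23.0 kcal/mol.

Then look at Si9-O3 and Si9-C2 once again, on the far side of the saddle point: 97% into the stretch of the path in which the bonds change, the electronic energy at B3LYP-D3(BJ)/def2-SVP in the gas phase stands at 7.2 kcal/mol above the minimum at the reactant end of the path; Si9-O3 is 1.72 Å long (bond order 0.75), Si9-C2 is 2.66 Å long (0.05). At 97% of that stretch the path is not yet at its end: the energy there lies 16.9 kcal/mol above the minimum at the product end of the path. For the step as drawn there is a reaction energy in electronic energy between the minima at the two ends of the path at B3LYP-D3(BJ)/def2-SVP in the gas phase that comes to -9.7 kcal/mol.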